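`CCC(C)(C)[c:1]1[n:2][s:9][c:6](=O)[o:5]1>>CCC(C)(C)[C:1]#[N+:2][S-:9].O=[C:6]=[O:5]`

`CC(=O)C(C)(C)[c:1]1[n:2][s:9][c:6](=O)[o:5]1>>CC(=O)C(C)(C)[C:1]#[N+:2][S-:9].O=[C:6]=[O:5]`

The two reactions shown share their class: either one, taken from left to right as drawn, is a loss of carbon dioxide from a 1,3,4-oxathiazol-2-one to a nitrile sulfide.

The ethyl member and the acetyl member differ at a single place: the ethyl group of the former is an acetyl group in the latter. On the left-hand side of each reaction stands one molecule, a five-membered ring that holds a carbonyl group. On the right-hand side stand two molecules, a nitrile sulfide and carbon dioxide. The same change of bonds serves both members. C1-O5 and S9-C6 break. No new pair of atoms is joined. C1-N2, a ring bond on the left-hand side, is a triple bond on the right-hand side, with a formal positive charge on N2 and a formal negative charge on S9. C6-O5 is a double bond in carbon dioxide, where C6 carries its carbonyl oxygen and O5. The ethyl or acetyl group stands on none of these atoms. It is attached to the carbon that bears the two methyl groups, and that carbon is bonded to C1. The changed group thus lies next to C1, one atom away from it, on the left-hand side and on the right-hand side alike.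

The reaction energies compared are electronic ones, from the single level B3LYP-D3(BJ)/def2-SVP; the structures of reactants and products were optimised once, in the gas phase, and both media use them; reaction energies are ranked with their signs, the more negative being the lower, and not ranked at 1.0 kcal/mol or less apart; one definition serves both members: right-hand side less left-hand side, taken between the separate, relaxed molecules of the two sides.

The ethyl member has a reaction energy of 16.1 kcal/mol in the gas phase, the acetyl member one of 16.4 kcal/mol: a difference of 0.3 kcal/mol, too close to call.

For the reaction energy in a conductor-like polarizable continuum model of acetonitrile the calculation returns 12.6 kcal/mol for the ethyl member and 13.7 kcal/mol for the acetyl member: the ethyl member is lower in reaction energy by 1.1 kcal/mol.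

The difference, the acetyl member's reaction energy less the ethyl member's, is what a formal exchange would cost or give: the acetyl member's reaction forwards together with the ethyl member's backwards.

The step from the gas phase to the conductor-like model of acetonitrile changes the reaction energy of the ethyl member by -3.5 kcal/mol and that of the acetyl member by -2.7 kcal/mol; the difference reads +0.3 kcal/mol in the gas phase and +1.1 kcal/mol in the conductor-like model of acetonitrile and so changes by 0.8 kcal/mol.

In this class, where 189 pairs of 157 reactions are counted, signs aside, the median is 2.4 kcal/mol for a reaction energy's shift and 0.3 kcal/mol for a difference's change, and 0.8 kcal/mol bounds the change in eight pairs out of ten; for the 50 pairs that can be ranked in the gas phase, the ranking in the conductor-like model of acetonitrile is the same in 33, reversed in none and too close to call in 17; the pairs counted for the class include this pair.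

For a pair of the class that was not counted, carry the difference in the gas phase over unchanged; eight times out of ten the difference in the conductor-like model of acetonitrile lies within 0.8 kcal/mol of that; of the 50 ranked pairs the ranking survives in 33; single reaction energies are shifted at least twice as much, 2.4 kcal/mol against 0.3 kcal/mol in the median; agreement between the two settings is counted; the accuracy of the continuum model is a separate matter.

This pair: a change of 0.8 kcal/mol in the difference, within the 0.8 kcal/mol that covers eight pairs in ten; and a ranking is possible in the conductor-like model of acetonitrile (the ethyl member lower) but not in the gas phase.

How often such an estimate holds was counted on some computed cases of the class; for further cases it may hold less often.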